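The ring of atoms in which the bonds change lies within this reaction as drawn: `c1coc([S@@:6]([CH2:2][CH:1]=[CH2:5])=[O:3])n1>>c1coc([S:6][O:3][CH2:5][CH:1]=[CH2:2])n1`. As drawn, from left to right, this step is a [2,3]-sigmatropic rearrangement of an allylic sulfoxide or selenoxide (the Mislow-Evans type).

Which atoms make up that ring? At the saddle point the reacting atoms form a ring of five: O3, S6, C2, C1 and C5, in that order around it, with C5 closing back onto O3.

What does the reactant hold at these atoms? S6 is the sulfoxide sulfur, drawn with a defined configuration. It carries three groups: O3 by a double bond, the methylene carbon C2, and the oxazole ring, through the ring carbon that lies between the ring oxygen and the ring nitrogen. C2 is joined to C1, which bears one hydrogen, and C1 is double-bonded to C5, a terminal methylene. The three carbons of the allyl chain bear hydrogens and nothing else.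

Which bonds change? One bond forms and one breaks. C5-O3 forms, joining the oxygen to the terminal carbon of the allyl chain. C2-S6 breaks, parting the sulfur from the methylene carbon. Within the chain, C5-C1 drops to a single bond and C1-C2 rises to a double bond. S6-O3 drops to a single bond.

What is new in the product? O3 now stands between S6 and C5, singly bonded to each. S6 bears just two groups, the oxazole ring and O3, and the defined configuration drawn at sulfur is gone. C2 is the methylene end of the new alkene. The oxazole ring is drawn the same on both sides.

Counted from the reactant at its lowest located minimum; in this class one molecule passes through the saddle point; all at B3LYP-D3(BJ)/def2-SVP in the gas phase, the geometries and harmonic frequencies too. Zero-point energy is what a molecule's vibrations keep at absolute zero; a barrier takes in its change from starting point to saddle point. This reaction's barrier: 10.7 kcal/mol in electronic energy, 10.0 kcal/mol with zero-point energy; the correction is -0.7 kcal/mol. 114 reactions counted for the class: a median correction of -0.7 kcal/mol, four in five between -1.0 kcal/mol and -0.5 kcal/mol. Taking 0.7 kcal/mol off the electronic barrier of each of these reactions gave the one with zero-point energy to within 0.3 kcal/mol in at least four cases in five: the margin to keep. For this reaction the median correction gives 10.0 kcal/mol, the computed barrier 10.0 kcal/mol: a gap of 0.0 kcal/mol, inside the margin. On the same geometries the more reliable ωB97M-V/def2-TZVP gives this step an electronic barrier of 22.6 kcal/mol.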